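`CC(=O)[N-:8][N+:4](C)=[CH2:5].Clc1cccc([C:6]#[CH:1])c1`

Notes to self, reading the partners as drawn: an acetyl group sits on N8 and a methyl group on N4, while C5 is a plain methylene end with two hydrogens; on the alkyne, C1 carries a hydrogen and C6 carries a phenyl ring with a chlorine meta to the alkyne. The reaction: `CC(=O)[N-:8][N+:4](C)=[CH2:5].Clc1cccc([C:6]#[CH:1])c1>>CC(=O)[N:8]1[N:4](C)[CH2:5][CH:1]=[C:6]1c1cccc(Cl)c1`. The step drawn here, read from left to right, is a 1,3-dipolar cycloaddition of an azomethine imine to an alkyne.

In the dipole, the three-atom chain runs from N8 through N4 to C5. N8 has the formal negative charge, and N4 has the formal positive charge and a double bond to C5. The other partner brings the triple bond C1-C6 and has no formal charges. Two bonds form: C5-C1 joins the methylene end to the hydrogen-bearing alkyne carbon, and N8-C6 joins the acetyl-bearing nitrogen to the aryl-bearing alkyne carbon. C5-N4 drops to a single bond, and C1-C6 goes from a triple to a double bond. The product is neutral, and its new feature is a five-membered ring holding two neighbouring nitrogens and one carbon-carbon double bond. In that ring, C6 bears the aryl group and N8, C1 keeps its hydrogen, and C5 is a methylene between N4 and C1.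

Gas phase, electronic energies, barriers from the separated molecules; the geometries come from B3LYP-D3(BJ)/def2-SVP. +3.4 kcal/mol: by so much this step's barrier moves from B3LYP-D3(BJ)/def2-SVP, 5.4 kcal/mol, to B3LYP-D3(BJ)/def2-TZVP, 8.8 kcal/mol. The median move among 392 steps of its class computed alike is +4.2 kcal/mol; the middle eight tenths reach from +3.2 kcal/mol to +5.2 kcal/mol: this step lies inside that span. Take the barrier at B3LYP-D3(BJ)/def2-SVP of a next step computed alike and add the median of its class; the barrier at B3LYP-D3(BJ)/def2-TZVP should lie within 1.0 kcal/mol of that: for eight of ten or more of the counted steps the allowance was enough. This step's own barriers, 5.4 kcal/mol at B3LYP-D3(BJ)/def2-SVP and 8.8 kcal/mol at B3LYP-D3(BJ)/def2-TZVP, differ by 3.4 kcal/mol; counting the median in, the sum is 9.6 kcal/mol, the distance 0.8 kcal/mol: within the allowance. This step is one of the 392 steps counted.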